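Bonds in play in `O=[C:4]=[N:6]C[CH:8]=[CH2:3]>>O=[C:4]1[N:6]2C[CH:8]2[CH2:3]1`: C3-C4, C8-N6, C8-C3 and N6-C4. The steps of one class all share one pattern of changing bonds between the same elements; in this step a carbon-carbon bond forms, a carbon-nitrogen bond forms, a carbon-carbon double bond becomes a single bond and a carbon-nitrogen double bond becomes a single bond; the members are steps that start from one molecule, taken from a public data set and computed anew. In the steps of one class the same bonds change and the same ones share an atom; the members have at most 9 non-hydrogen atoms. Reactant: allyl isocyanate, a single open chain with no ring anywhere. C4 is the middle carbon of the isocyanate group, carrying the oxygen and double-bonded to N6. N6 carries the unlabelled methylene, and that methylene ties it to C8. C8 is the inner alkene carbon, with one hydrogen; C3 is the terminal alkene carbon, with two hydrogens. Note the pairing: terminal alkene carbon with isocyanate carbon, inner alkene carbon with nitrogen. C3-C4 forms and C8-N6 forms, both between the alkene and the isocyanate group of the same molecule. C8-C3 drops to a single bond, and N6-C4 drops to a single bond. What comes out is a bicyclic lactam: a new four-membered ring of C3, C4, N6 and C8, and a new three-membered ring of N6, C8 and the chain methylene, the two rings sharing the C8-N6 bond. C4 now bears the carbonyl oxygen between N6 and C3; N6 bears three ring bonds and no hydrogen; C8 bears three ring bonds and one hydrogen; C3 is a ring methylene. On geometries from B3LYP-D3(BJ)/def2-SVP throughout: electronic energies in the gas phase, with barriers from the minimum at the reactant end of the path. Between B3LYP/def2-SVP and B3LYP-D3(BJ)/def2-SVP this step's barrier moves by -0.5 kcal/mol: from 55.6 kcal/mol to 55.1 kcal/mol. The 91 steps of its class computed alike show -0.4 kcal/mol in the median for that change, eight of ten between -1.6 kcal/mol and +0.5 kcal/mol: this step lies inside that span. A small median move, -0.4 kcal/mol: the allowance is what to mind; for a next step of this class computed alike, add the class's median to its barrier at B3LYP/def2-SVP and allow 1.2 kcal/mol either way for the barrier at B3LYP-D3(BJ)/def2-SVP: eight of ten or more of the counted steps lay inside. Two distances for this step: 0.5 kcal/mol between its barriers at B3LYP/def2-SVP and at B3LYP-D3(BJ)/def2-SVP as they stand, 0.1 kcal/mol once the median is added (55.2 kcal/mol): the latter is within the allowance. This step is one of the 91 steps counted.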